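I write the step down as drawn: `[BH3-:6][NH3+:3].FC(F)(F)[C:2](c1ccoc1)=[O:7]>>[BH2:6][NH2:3].FC(F)(F)[C@H:2](c1ccoc1)[OH:7]`. I look at the carbon first. C2 carries the trifluoromethyl group and a furan ring, and it is double-bonded to O7. In the other molecule N3 and B6 are bonded to each other. N3 bears a formal plus charge and three hydrogens, H3 among them. B6 bears a formal minus charge and three hydrogens, H6 among them.

As drawn, from left to right, this step is a transfer of two hydrogens from an amine borane to a carbonyl group. Partner A is `[BH3-:6][NH3+:3]`, which bears N3, H3, B6 and H6, and partner B is `[O:7]=[C:2](c1ccoc1)C(F)(F)F`, which bears C2 and O7.

Now I list the changes. Two bonds form: H3-O7 and H6-C2. Two bonds break: H3-N3 and B6-H6. The C2-O7 double bond drops to a single bond. So H6 goes from boron to carbon, and H3 goes from nitrogen to oxygen. The formal charges are gone on the right. I want one yardstick for how far each bond moves. Charges are IAO charges and bond orders are Wiberg bond orders in the IAO basis, at B3LYP-D3(BJ)/def2-SVP.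

Next I set down what a forecaster with only the drawing expected. The forecaster reasoned that the trifluoromethyl group would pull electron density from C2 and make it a better hydride acceptor than an ordinary aryl ketone. The forecaster judged that the furan ring could do little against that pull. It reasoned that this activation should bring the barrier down. The forecaster expected the hydride transfer to be the harder event. The forecaster pictured B6-H6 as stretched and H6-C2 as still long at the transition state. It argued that the boron-hydrogen bond should loosen early, and that the carbon-hydrogen bond should form late. The forecaster concluded that B6-H6 would be further ahead than H6-C2.

Now the saddle point. The calculation locates it with a single imaginary frequency of 672i cm-1. The optimised structure has 1.40 Å for H3-O7 and 1.42 Å for H6-C2 and 1.13 Å for H3-N3 and 1.36 Å for B6-H6 at the transition state. On the carbon end, the forecast of 1.45 Å for H6-C2 is 0.03 Å longer than the calculated value and counts as a hit. The forecast of 1.35 Å for B6-H6 is 0.01 Å shorter than the calculated value and counts as a hit. Where did the breaking bonds start? The path opens with an H3-N3 distance of 1.03 Å at the reactant end of the path and a B6-H6 distance of 1.23 Å. Where do the new bonds end? The path closes with an H3-O7 distance of 0.97 Å at the product end of the path and an H6-C2 distance of 1.11 Å.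

I ask how far the two bonds at H6 have come. H6-C2 stands at 43% of its change in bond order at the transition state, and B6-H6 stands at 46% of its change in bond order. The blind forecast that B6-H6 would be further along than H6-C2 at the transition state stays open: the calculation does not settle it. Now the two bonds at H3. H3-O7 stands at 28% of its change in bond order at the transition state, and H3-N3 stands at 27% of its change in bond order. Along the path H3-O7 and H3-N3 change together. I compare the two sides. H6-C2 is further along than H3-N3 at the transition state, and at the transition state, B6-H6 is further along than H3-N3.

I step back to the whole path. Along the path the bonds change in one stage. On average the four forming and breaking bonds stand at 36% of their change in bond order at the transition state. The transition state is early.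

Which partner gives electrons? Partner A has given up 0.30 e of charge at the transition state, and partner B has taken up 0.30 e of charge at the transition state. And the frontier orbitals? The gap from the HOMO of partner A to the LUMO of partner B at B3LYP-D3(BJ)/def2-SVP, 5.2 eV, is smaller than the gap from the HOMO of partner B to the LUMO of partner A at B3LYP-D3(BJ)/def2-SVP, 7.4 eV.

I turn to the energies. What follows is electronic energy at ωB97M-V/def2-TZVP on geometries from B3LYP-D3(BJ)/def2-SVP in the gas phase wherever nothing else is named, with each barrier counted from the complex of the two partners. What does it cost to bend each partner into shape? The electronic distortion energy of partner A at B3LYP-D3(BJ)/def2-SVP in the gas phase, 18.1 kcal/mol, is larger than that of partner B, 14.9 kcal/mol. Against that cost stands an electronic interaction energy of -35.8 kcal/mol between the two distorted partners at the transition state at B3LYP-D3(BJ)/def2-SVP in the gas phase.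

How high is the step? The calculation gives a barrier of 11.0 kcal/mol in electronic energy above the complex of the two partners at ωB97M-V/def2-TZVP//B3LYP-D3(BJ)/def2-SVP in the gas phase. The blind forecast of 14.0 kcal/mol for the barrier in electronic energy above the complex of the two partners at ωB97M-V/def2-TZVP//B3LYP-D3(BJ)/def2-SVP in the gas phase lies 3.0 kcal/mol over the calculated value. Where does the step end? It closes with a -22.2 kcal/mol reaction energy in electronic energy between the minima at the two ends of the path at ωB97M-V/def2-TZVP//B3LYP-D3(BJ)/def2-SVP in the gas phase.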